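Two bonds have to be made in `CC(C)(C)[C:7]#[N+:2][N-:9]C.Br[C:4]#[CH:3]>>CC(C)(C)[c:7]1[n:2][n:9](C)[cH:3][c:4]1Br`: C7-C4 and N9-C3. Nothing has to be broken outright. The bonds C7-N2 and C4-C3 are drawn triple on the reactant side, and on the product side both of them stand in a ring.

What do the two partners bring? The first, `C[N-:9][N+:2]#[C:7]C(C)(C)C`, is a chain of three atoms: C7, N2 and N9. C7 carries the tert-butyl group and is triply bonded to N2. N2 bears a formal positive charge, and N9 bears a formal negative charge and a methyl group. The second, `[CH:3]#[C:4]Br`, is an alkyne of two carbons, with bromine on C4 and hydrogen on C3.

Which end meets which? The chain has the ends C7 and N9, and the alkyne has the ends C4 and C3. As drawn, C7 is joined to C4 and N9 is joined to C3. So the carbon with the bromine comes to stand beside the carbon with the tert-butyl group, and the carbon with the hydrogen beside the nitrogen with the methyl group.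

What is made? The product `C[n:9]1[cH:3][c:4](Br)[c:7](C(C)(C)C)[n:2]1` has a five-membered ring, which runs C7, N2, N9, C3, C4 and back to C7. N2 carries no substituent, and the product is drawn with no formal charges. The tert-butyl group, the methyl group and the carbon-bromine bond take no part in the bond changes as drawn.

How many steps does this take? In the calculation, C7-C4 and N9-C3 form in the same step, across one saddle point. How high does that saddle point stand?

Each number in a solvent rests on single points at the gas-phase geometries, in electronic energy at B3LYP-D3(BJ)/def2-SVP, and is set against the gas phase; the barrier is counted from the complex of the two partners; up to 0.5 kcal/mol counts as about the same.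

For this step the calculation arrives at a barrier of 10.3 kcal/mol in the gas phase.

For acetonitrile, the conductor-like model lowers the barrier by 0.8 kcal/mol; SMD lowers it by 1.2 kcal/mol.

For toluene, the conductor-like model lowers the barrier by 0.5 kcal/mol; SMD lowers it by 0.3 kcal/mol: both count as about the same as in the gas phase.

Between the two solvents in the conductor-like model the barrier differs by 0.3 kcal/mol, which counts as about the same.

By charge is meant the IAO charge.

The labelled atoms are, as drawn, C7, N2 and N9 of the chain and C4 and C3 of the alkyne; at them the new bonds C7-C4 and N9-C3 form, and the bond orders of C7-N2 and C4-C3 go down.

At the transition state the labelled atoms bear 0.15 e less charge, signs aside, than at the reactant end of the path.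

Take 100 steps computed alike whose labelled atoms bear over 0.10 e less charge, signs aside, at the transition state: acetonitrile in the conductor-like model lowers the barrier in 31 of them, leaves it about the same in 36 and raises it in 33; this step is among the 31 with the lower barrier; in SMD acetonitrile lowers this step's barrier.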